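`C[N-:6][N+:8]#[C:4]C(F)(F)F.O=C[CH:3]=[CH2:1]`

Question: which bonds does the step below make, and where does it stand among the steps of its class?

Answer: a trifluoromethyl group sits on C4, a methyl group on N6 and an aldehyde group on C3 in `C[N-:6][N+:8]#[C:4]C(F)(F)F.O=C[CH:3]=[CH2:1]>>C[N:6]1[N:8]=[C:4](C(F)(F)F)[CH2:1][C@@H:3]1C=O`. As drawn, from left to right, this step is a 1,3-dipolar cycloaddition of a nitrile imine to an alkene.

The nitrile imine `C[N-:6][N+:8]#[C:4]C(F)(F)F` is an open chain in which N6 carries a formal negative charge, N8 carries a formal positive charge, and N8 is triple-bonded to C4. The alkene `[CH2:1]=[CH:3]C=O` is a three-carbon aldehyde whose C3 is double-bonded to C1, a methylene end with two hydrogens. The product `C[N:6]1[N:8]=[C:4](C(F)(F)F)[CH2:1][C@@H:3]1C=O` is a neutral ring of five atoms: N6, N8, C4, C1 and C3. Two bonds form, C4-C1 and N6-C3. C4-N8 drops to a double bond and C1-C3 drops to a single bond; neither pair of atoms comes apart. The formal charges on N6 and N8 are gone on the product side. In the ring, C3 bears one hydrogen and is drawn with one defined configuration.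

Each reaction energy is taken between the separate, relaxed molecules of the two sides; the geometries come from B3LYP-D3(BJ)/def2-SVP and stay the same at both levels; electronic energies in the gas phase are used throughout. This step's reaction energy reads -59.7 kcal/mol at B3LYP/def2-SVP and -66.3 kcal/mol at B3LYP-D3(BJ)/def2-SVP; that is a shift of -6.6 kcal/mol. For this class (323 counted steps), shifts run from -9.2 kcal/mol to -5.6 kcal/mol in eight cases of ten, with a median of -7.1 kcal/mol; this step, one of those counted, lies inside that span. With a further step of this class in hand, take 7.1 kcal/mol off the value at B3LYP/def2-SVP, and the result estimates that step's reaction energy at B3LYP-D3(BJ)/def2-SVP, with a margin of 2.1 kcal/mol, as far as that span reaches from the median; it is the shift's spread that the margin measures: how near either level comes to the true value is another matter. Worked on this step, -59.7 kcal/mol less 7.1 kcal/mol makes -66.8 kcal/mol, where B3LYP-D3(BJ)/def2-SVP gives -66.3 kcal/mol, a gap of 0.5 kcal/mol, inside the margin.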